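A: Read the two reactants as drawn. The methyl member is `C[N:2](C)[C:3](C)(C)[NH:8][CH3:9]`, the hydrogen member `C[N:2](C)[CH:3](C)[NH:8][CH3:9]`. In both, C3 carries the dimethylamino nitrogen N2 and the nitrogen N8, and N8 carries one hydrogen and the methyl carbon C9.

B: And the one change?

A: It sits on C3 itself, an atom that gives up a bond. In one member C3 bears two methyl groups, in the other one methyl group and a hydrogen.

B: Which bonds must change?

A: For the methyl member the whole step is `C[N:2](C)[C:3](C)(C)[NH:8][CH3:9]>>C[C:3](C)=[NH:8].C[N:2](C)[CH3:9]`. C9-N2 forms, C9-N8 breaks, and the bond from N2 to C3 breaks. The products are an imine and trimethylamine. The four reacting atoms form a ring of four at the transition state.

B: What would one expect from the structures alone?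

A: The forecaster reasoned that C3 would take on positive character at the transition state. It reasoned that a second methyl group on C3 would feed electron density into that centre and would also support the emerging double bond to N8. The forecaster thought that the reactant with four groups on C3 would be relieved as its bond to N2 lengthens. It therefore expected the methyl member to have the lower barrier, by a moderate margin.

B: Name the convention for the energies.

A: Here it is: unless something else is named, an energy here is an electronic energy at B3LYP-D3/TZVP in the gas phase, and a barrier is counted from the reactant as the data set optimised it on its own. The energies are the RGD1 data set's own, at B3LYP-D3/TZVP; the set assigned each saddle point to its reaction with a trained classifier and reports no path followed from any of them at a DFT level; bond orders and charges are ours, at B3LYP-D3(BJ)/def2-SVP on the data set's geometries. As to which member comes out below, the blind forecast that the methyl member would have the lower barrier holds: the barrier in electronic energy at B3LYP-D3/TZVP in the gas phase (above the reactant as the data set optimised it on its own) for the hydrogen member, 82.3 kcal/mol, is higher than that for the methyl member, 81.2 kcal/mol.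

B: And the size of the difference?

A: The barrier in electronic energy at B3LYP-D3/TZVP in the gas phase (above the reactant as the data set optimised it on its own) of the methyl member lies 1.1 kcal/mol below that of the hydrogen member. On the margin itself, the blind forecast of 4.0 kcal/mol for the gap by which the methyl member would lie below the other, both barriers taken in electronic energy at B3LYP-D3/TZVP in the gas phase (above the reactant as the data set optimised it on its own), came out 2.9 kcal/mol too large.

B: The group stands on C3. The bond to ask about next is the one from C3 to N2.

A: One note on terms: bond orders are Wiberg bond orders in the IAO basis, at B3LYP-D3(BJ)/def2-SVP on the data set's geometries. For that bond, the share of its change in bond order that C3-N2 has made at the transition state of the hydrogen member, 13%, and the share of its change in bond order that N2-C3 has made at the transition state of the methyl member, 13%, are about the same. In length, C3-N2 at the transition state of the hydrogen member, 1.53 Å, and N2-C3 at the transition state of the methyl member, 1.56 Å, are about the same.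

B: Then the methyl transfer, beginning with the bond that C9 gives up.

A: The share of its change in bond order that C9-N8 has made at the transition state of the hydrogen member, 55%, and that at the transition state of the methyl member, 54%, are about the same, and C9-N8 at the transition state of the hydrogen member, 2.27 Å, and that bond at the transition state of the methyl member, 2.27 Å, are about the same.

B: And the new bond from C9?

A: The share of its change in bond order that C9-N2 has made at the transition state of the hydrogen member, 44%, and that at the transition state of the methyl member, 44%, are about the same, and C9-N2 at the transition state of the hydrogen member, 2.04 Å, and that bond at the transition state of the methyl member, 2.05 Å, are about the same.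

B: How do the bonds compare within one member?

A: At the transition state of the methyl member, C9-N8 is further along than N2-C3, and at the transition state of the methyl member, N2-C3 is less advanced than C9-N2. Likewise, at the transition state of the hydrogen member, C9-N8 is further along than C3-N2, and at the transition state of the hydrogen member, C9-N2 is further along than C3-N2.

B: Where does the saddle point lie overall?

A: In the calculation the transition state is early in both members.

B: That leaves the product side.

A: For the two sets of products, the reaction energy in electronic energy at B3LYP-D3/TZVP in the gas phase (between the molecules of the two sides, each as the data set optimised it on its own) for the hydrogen member, 11.9 kcal/mol, is higher than that for the methyl member, 5.1 kcal/mol.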